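Take the drawn step and look first at what surrounds the reacting atoms: `n1(cnc2c1ncnc2N)[C@H]1[C@H](O)[C@@H]([C@@H](CSCc2n[nH]c(OC[CH:2]=[CH2:4])[c:6]2)O1)O>>[c:6]12[CH2:4][CH:2]COc2[nH]nc1CSC[C@H]1O[C@@H](n2cnc3c(N)ncnc23)[C@H](O)[C@@H]1O`. The five-membered ring holds two neighbouring nitrogens. C6 is a carbon of that ring; it carries the unpaired electron and bears no hydrogen. What sits next to C6? One neighbour is the ring carbon that bears the oxygen of the allyl ether. The other is the ring carbon that bears a methylene group, linked through sulfur to the nucleoside. That oxygen is joined through a methylene group to C2, and C2 is double-bonded to C4, the terminal methylene carbon. Which bonds change? C4-C6 forms and C4-C2 becomes single, and the drawn product puts the unpaired electron on C2. Nothing breaks. This is a six-membered ring closure by an aryl radical on an allyl group.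

How close are C4 and C6 at the transition state? In the calculation you see a C4-C6 distance of 2.44 Å in the transition structure, against a C4-C6 distance of 1.50 Å in the path's last minimum. And what about the double bond between C4 and C2? Side by side, the computed structures have a C4-C2 distance of 1.32 Å at the path's start, a C4-C2 distance of 1.34 Å at the transition state and a C4-C2 distance of 1.49 Å at the end of the path.

Now the energies: barriers start from the starting minimum, as gas-phase electronic energy. OrbMol v2 (a neural network potential) gave the energies and coordinates. How high is the climb? The computation yields a barrier that comes to 3.2 kcal/mol. And where does the step finish? For the whole step you get a reaction energy that comes to -45.3 kcal/mol between the minima at either end. A single starting conformer lies behind the barrier. The potential was built to copy ωB97M-V/def2-TZVPD.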